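A: On bonds, `c1(c(O)c2c([c:6](O)[cH:7]1)cccc2)C(OC/C=C(C)/C=C/C=C(C)/C=C/C1C(CCCC=1)(C)C)=O.[CH3:8]>>c1c2c(=[C:6]([C@@H:7]([C](C=2O)C(OC/C=C(/C=C/C=C(C)/C=C/C2=CCCCC2(C)C)C)=O)[CH3:8])O)ccc1` asks for one new bond, C7-C8, and none has to break.

B: What sits on the reacting atoms?

A: C7 carries a hydrogen and is bonded to C6, which bears a hydroxyl group, and to the ring carbon that bears the ester group. C8 is the carbon of the methyl radical.

A: The drawing shows an addition of a small carbon radical to a ring carbon of a six-membered aromatic ring.

B: And what does the drawn product look like around C7?

A: In the product C7 holds both its hydrogen and C8, C7-C6 becomes single, and the unpaired electron is drawn on the ring carbon bearing the ester group.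

B: How far apart are C7 and C8 at the saddle point, and how long is C7-C6 there?

A: The optimised structure has a C7-C8 separation of 2.27 Å at the saddle point, with C7-C6 of length 1.38 Å at the transition state.

B: And on the two sides of it?

A: Computed, the ring bond has C7-C6 at 1.35 Å at the reactant end of the path and C7-C6 at 1.49 Å at the product end, and the new bond has C7-C8 of length 1.54 Å at the product end of the path.

B: How high is the step?

A: For energies, the scale is gas-phase free energy (low modes treated after Grimme, 298 K, 1 atm), from the isolated molecules. Both energies and geometries were produced by the neural network potential OrbMol v2. The calculation yields a barrier of 17.5 kcal/mol. The path was followed from one initial conformer.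

B: And where does the step end?

A: This step has a -10.4 kcal/mol reaction energy, between the separate, relaxed molecules of both sides. The potential aims to copy ωB97M-V/def2-TZVPD. The energy of the separated reactants was raised by four tenths of a kcal/mol, to agree with DFT on similar steps.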